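The forecaster thought that this ring should fall apart in a single retro-cycloaddition, giving a diene and dinitrogen. Before we follow that thought, take a careful look at what you have on the board: `C1CC([C@H:8]2[CH:4]=[CH:6][CH2:5][N:1]=[N:9]2)C1`. You are looking at a six-membered ring of four carbons and two nitrogens. Going round from C8 you meet N9, N1, C5, C6 and C4, with double bonds at N1-N9 and C4-C6. C8 carries the cyclobutyl group, and C5 is a plain methylene carbon. What must change to reach `[CH2:5]=[CH:6]/[CH:4]=[CH:8]\C1CCC1` and `[N:9]#[N:1]`? The bonds C8-N9 and C5-N1 break. C8-C4 rises to a double bond, as does C6-C5, while C4-C6 drops to a single bond. N1-N9 ends as the triple bond of dinitrogen.

So what should the transition state look like? The forecaster reasoned that dinitrogen would be an exceptionally stable fragment to lose and that a conjugated diene would add to the driving force. The forecaster concluded that so strong a driving force should bring the transition state early. And the two breaking bonds? The forecaster reasoned that an alkyl group on C8 would stabilise partial positive and radical character at that carbon. It concluded that C8-N9 should be stretched further than C5-N1 at the transition state. What about the height of the climb? The forecaster argued that a stable leaving fragment and an allowed cyclic transition state should hold the barrier down.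

Now turn to the computed structures, and begin with the two bonds that break. The calculation has C8-N9 measuring 1.50 Å at the reactant end of the path, and beside it C5-N1 measuring 1.50 Å. Now walk up to the top of the path. The optimised structure has C8-N9 measuring 1.83 Å at the transition state. The forecast of 2.20 Å for C8-N9 came out 0.37 Å too long. The second breaking bond comes next. Its partner in the ring shows C5-N1 measuring 1.86 Å. The forecast of 2.02 Å for C5-N1 came out 0.16 Å too long.

So how far has each bond come? You need a second measure here: by bond order is meant the Wiberg bond order in the IAO basis, by charge the IAO charge, at B3LYP-D3(BJ)/def2-SVP. The two breaking bonds carry a bond order of 0.57 for C8-N9 at the transition state and a bond order of 0.57 for C5-N1. What of the bonds that gain order or give it up? The carbon chain shows a bond order of 1.25 for C8-C4, a bond order of 1.29 for C6-C5 and a bond order of 1.58 for C4-C6. Between the two nitrogens you find a bond order of 2.36 for N1-N9. Counted as progress, C8-N9 stands at 40% of its change in bond order, and C5-N1 stands at 41% of its change in bond order. The two breaking bonds have made 40% of their change in bond order on average. The blind forecast that the transition state would be early does not hold: the saddle point is central.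

How many stages does the path have? The path has a single stage. Do the two breaking bonds part company along the way? Along the path C5-N1 and C8-N9 change together, with a synchronicity of 0.98 at the transition state.

That leaves the energies. What follows is enthalpy at ωB97M-V/def2-TZVP on geometries from B3LYP-D3(BJ)/def2-SVP in the gas phase wherever nothing else is named, with each barrier counted from the minimum at the reactant end of the path. For the whole step the calculation puts down a -37.5 kcal/mol reaction energy in enthalpy between the minima at the two ends of the path at ωB97M-V/def2-TZVP//B3LYP-D3(BJ)/def2-SVP in the gas phase. And the climb you asked about earlier, how high is it? Here the computed path has a 13.5 kcal/mol barrier in enthalpy above the minimum at the reactant end of the path at ωB97M-V/def2-TZVP//B3LYP-D3(BJ)/def2-SVP in the gas phase. The blind forecast of 26.0 kcal/mol for the barrier in enthalpy above the minimum at the reactant end of the path at ωB97M-V/def2-TZVP//B3LYP-D3(BJ)/def2-SVP in the gas phase came out 12.5 kcal/mol too high.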